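`C=N[C:6](=O)[CH2:2][CH2:7]C`

Look at the bonds that have to be made and broken among C2, C6, C7 and H7 in this reaction: `C=N[C:6](=O)[CH2:2][CH2:7]C>>C[CH:7]=[CH2:2].C=N[CH:6]=O`. The steps of one class all share one pattern of changing bonds between the same elements; in this step a carbon-hydrogen bond forms, a carbon-carbon bond breaks, a carbon-hydrogen bond breaks and a carbon-carbon single bond becomes a double bond; the members are steps that start from one molecule, taken from two public data sets and computed anew. Membership goes by the changing bonds and by which of them share an atom, not by what else the molecule bears; the largest member has 10 non-hydrogen atoms.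

What do you start from? The reactant `C=N[C:6](=O)[CH2:2][CH2:7]C` is an open chain. At one end a methylene group is doubly bonded to nitrogen. That nitrogen carries the carbonyl carbon C6, and C6 bears its oxygen and the methylene carbon C2. C2 is joined to C7, and C7 holds a methyl group, H7 and one other hydrogen.

Which atom takes H7? C6 does: C6-H7 forms and C7-H7 breaks. And what happens to the carbon chain? C2-C6 breaks, and C2-C7 rises to a double bond. Where are the reacting atoms at the saddle point? You find C2, C6, H7 and C7 in a ring of four atoms.

What do you end with? You have two molecules. One is propene, `[CH2:2]=[CH:7]C`, in which C7 carries its methyl group and one hydrogen, and C2 is now a terminal methylene group. The other is `C=N[CH:6]=O`, in which C6 bears the former H7 where C2 stood, giving a formyl group on the nitrogen.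

Gas phase, electronic energies, barriers from the minimum at the reactant end of the path; the geometries come from B3LYP-D3(BJ)/def2-SVP. This step's barrier is 89.3 kcal/mol at M06-2X/def2-TZVP and 89.6 kcal/mol at ωB97M-V/def2-TZVP: it moves by +0.3 kcal/mol. Its class, 309 steps computed alike, has a median of +0.2 kcal/mol for that change, with eight of ten from -1.6 kcal/mol to +1.3 kcal/mol: this step lies inside that span. A small median move, +0.2 kcal/mol: the allowance is what to mind; for a next step of this class computed alike, add the class's median to its barrier at M06-2X/def2-TZVP and allow 1.8 kcal/mol either way for the barrier at ωB97M-V/def2-TZVP: eight of ten or more of the counted steps lay inside. With nothing added this step's barrier at M06-2X/def2-TZVP lies 0.3 kcal/mol from the one at ωB97M-V/def2-TZVP; the class's median brings it to 89.5 kcal/mol, which is 0.1 kcal/mol off: within the allowance. This step is itself among the 309 steps counted.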